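Here is my structure: `c1ccccc1-c1[cH:4][c:10]([c:1](n1CC(O)=O)-[c:6]1occc1)-[c:9]1[c:2]2[cH:8]cccc2cc[cH:7]1`. I begin at the acid end. A carboxylic acid sits on a methylene, and that methylene sits on the ring nitrogen. The ring has five members. I go round it past the carbon with the phenyl and arrive at C10. From C10 one bond leaves for C9, a carbon of the naphthalene. That bond is my moving part, C9-C10. The motion is a turn about the bond linking two aromatic rings, by way of the flat form. Around C9-C10, C7 bears a hydrogen, C2 belongs to a fused ring, C4 bears a hydrogen and C1 bears an aryl ring. The neural network potential OrbMol v2 supplied structures and energies.

The forecaster read the bond as a hindered axis and saw the peri hydrogen H8 projecting towards it. In the form asked for, H8 was pictured against the hydrogen on C4 and the hydrogen on C7 against the furan, and this seemed the kinder arrangement, because the alternative drove H8 into the furan. Both contacts had to be passed at once, yet the outward splay of the exterior angles of the five-membered ring appeared to ease them. The furan was expected to twist further out of the central plane and offer its face to the hydrogen on C7, while the bonds at C9 and C10 bent in-plane. The phenyl and the acid arm were cast as spectators. The forecaster settled on a moderate barrier, above that of a plain aryl naphthalene and well short of restricted rotation, with the start strongly twisted and some conjugation holding it away from perpendicular.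

Now I open the calculation. What do the rings do on the way over? At the transition state C2 faces C4 and C7 faces C1. A second flat form, C2 beside C1, was left out. At the saddle point the twist of one ring against the other comes to 3°; it is about 65° in the first minimum and about 55° in the second minimum. The forecast of 63° for the twist at the start was about 2° too narrow. Where C2 passes C4, H8···H4 closes to 1.69 Å at the saddle point. At the saddle point, where C7 meets C1, H7···C6 is down to 2.18 Å. The group joined through C1-C6 turns as well. C9-C10 is 1.48 Å in the first minimum, 1.49 Å at the transition state and 1.48 Å in the second minimum. The potential aims to copy ωB97M-V/def2-TZVPD.

I turn to the energies. Energies are gas-phase electronic energy, measured from the starting minimum. I read off a saddle point 11.1 kcal/mol above the start. The barrier rests on one starting conformer. The step ends 1.6 kcal/mol above its start. I also read a barrier of 9.5 kcal/mol for the way back. The guess for the barrier, 11.0 kcal/mol, ended up 0.1 kcal/mol too low.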